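The forecaster saw the structures, the bonds that change, the level, the medium and the question put to it, and it saw no number of the calculation. It had no barrier, no bond length and no orbital energy to lean on. Everything it said came from the drawing. The drawing is this: `C[C:5](=[O:8])/[CH:4]=[CH:9]/C(F)(F)F.CN(C)[CH:3]=[CH2:7]>>CN(C)[C@H:3]1[O:8][C:5](C)=[CH:4][C@@H:9](C(F)(F)F)[CH2:7]1`.

As drawn, from left to right, this step is a hetero-Diels-Alder reaction of a heterodiene with an alkene.

Partner A is `C[C:5](=[O:8])/[CH:4]=[CH:9]/C(F)(F)F`, which bears C4, C5, O8 and C9, and partner B is `[CH2:7]=[CH:3]N(C)C`, which bears C3 and C7.

What does the drawing itself give? Partner A carries a methyl group and O8 on C5, and the trifluoromethyl group on C9. Partner B carries the dimethylamino group on C3, and C7 is its methylene end. Two bonds form, C9-C7 and O8-C3. They close a six-membered ring that holds O8 as its one oxygen. C4-C5 rises to a double bond. C5-O8, C9-C4 and C7-C3 each drops to a single bond. In the product the dimethylamino group stands on C3, next to the ring oxygen.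

What should these structures do? The forecaster reasoned that the trifluoromethyl group and the carbonyl group would make partner A very electron poor and lower its empty orbital. It expected the dimethylamino group to turn partner B into a strong nucleophile with its large orbital coefficient on C7. The main interaction should then be the attack of C7 on C9. The forecaster expected C9-C7 to be short and far advanced at the transition state. O8-C3 was thought to lag well behind and to stay long. The forecaster concluded that the transition state should be early, because the second bond would hardly have begun to form. The forecaster argued that such well matched partners should have a low intrinsic barrier. It reasoned that the loss of entropy on association would add a clear cost in free energy, and that the barrier should come from those two parts.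

What does the transition state look like? Its reacting atoms form a ring of six atoms in the endo form, and the calculation locates it with a single imaginary frequency of 412i cm-1. Take the carbon-carbon bond on its own: the optimised structure has C9-C7 at 1.97 Å at the transition state, and the forecast of 2.02 Å for C9-C7 is 0.05 Å longer than the calculated value and counts as a hit. For the closure at oxygen, the geometry shows O8-C3 at 2.72 Å; the forecast of 2.75 Å for O8-C3 is 0.03 Å longer than the calculated value and counts as a hit. The path ends with C9-C7 at 1.55 Å at the product end of the path and O8-C3 at 1.46 Å.

How far have the bonds come at the saddle point? By bond order is meant the Wiberg bond order in the IAO basis, by charge the IAO charge, at B3LYP-D3(BJ)/def2-SVP. The two new bonds stand at a C9-C7 bond order of 0.53 at the transition state and an O8-C3 bond order of 0.08. Inside partner A the transition state shows a C4-C5 bond order of 1.27, a C9-C4 bond order of 1.34 and a C5-O8 bond order of 1.57. Partner B shows a C7-C3 bond order of 1.34. C9-C7 has covered 52% of the way to its product bond order, and O8-C3 has covered 8% of the way to its product bond order. On average the two forming bonds stand at 30% of their change in bond order. The blind forecast that the transition state would be early holds: this is an early transition state.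

What kind of motion crosses this point? C9-C7 makes up 96% of the stretching of the two forming bonds in the imaginary mode. The two forming bonds show a synchronicity of 0.27 at the transition state. The path has a single stage, and along the path C9-C7 changes before O8-C3.

How much charge has moved between the partners? Partner B has given up 0.44 e of charge at the transition state, and partner A has taken up 0.44 e of charge at the transition state. The oxygen of the carbonyl group starts with a charge of -0.43 e on O8 at the reactant end of the path, and the saddle point has a charge of -0.54 e on O8 at the transition state.

The energies remain. What follows is free energy (harmonic, 1 M) at ωB97M-V/def2-TZVP on geometries from B3LYP-D3(BJ)/def2-SVP in the gas phase, with each barrier counted from the separated molecules, wherever nothing else is named. For the frontier orbitals, the gap from the HOMO of partner A to the LUMO of partner B at B3LYP-D3(BJ)/def2-SVP, 8.5 eV, is larger than the gap from the HOMO of partner B to the LUMO of partner A at B3LYP-D3(BJ)/def2-SVP, 2.9 eV. Bending the partners into their saddle-point shapes has its price: the electronic distortion energy of partner A at B3LYP-D3(BJ)/def2-SVP in the gas phase, 18.6 kcal/mol, is larger than that of partner B, 10.7 kcal/mol. Next comes an electronic interaction energy of -29.2 kcal/mol between the two distorted partners at the transition state at B3LYP-D3(BJ)/def2-SVP in the gas phase. The step as a whole carries a reaction energy of -17.0 kcal/mol at ωB97M-V/def2-TZVP//B3LYP-D3(BJ)/def2-SVP in the gas phase, in free energy (harmonic, 1 M), between the separate, relaxed molecules of the two sides.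

How high is the barrier? The barrier in free energy (harmonic, 1 M) above the separated molecules in the gas phase, always with the saddle point and the minima on both sides as optimised at B3LYP-D3(BJ)/def2-SVP, comes to 14.2 kcal/mol at B3LYP-D3(BJ)/def2-SVP, 14.0 kcal/mol at B3LYP-D3(BJ)/6-31G(d), 18.7 kcal/mol at B3LYP-D3(BJ)/def2-TZVP, 20.9 kcal/mol at ωB97X-D/def2-TZVP and 20.4 kcal/mol at ωB97M-V/def2-TZVP. The blind forecast of 18.0 kcal/mol for the barrier in free energy (harmonic, 1 M) above the separated molecules at ωB97M-V/def2-TZVP//B3LYP-D3(BJ)/def2-SVP in the gas phase lies 2.4 kcal/mol under the calculated value.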